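`C[CH:5](C[CH:3]=[O:7])[C:1](=O)[NH2:4]`

Six atoms make up the ring in which the bonds change at the saddle point: C5, C1, N4, H4, O7 and C3. The reactant `C[CH:5](C[CH:3]=[O:7])[C:1]([NH2:4])=O` carries a primary amide group on C5 and an aldehyde group two carbons away, at C3. Written with labels, the step is `C[CH:5](C[CH:3]=[O:7])[C:1](=O)[NH2:4]>>C[CH:5]1C[CH:3]1[OH:7].O=[C:1]=[NH:4]`. Around the ring, H4 leaves the amide nitrogen as N4-H4 breaks, and it arrives at the aldehyde oxygen as O7-H4 forms. The amide carbon is released as C5-C1 breaks, and the freed carbon C5 joins the former aldehyde carbon as C5-C3 forms. C3-O7 drops to a single bond, and C1-N4 rises to a double bond. The products are `CC1CC1O`, a three-membered carbon ring bearing a methyl group and a hydroxyl group, and `N=C=O`.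

The saddle point and the minima on either side of it were optimised at B3LYP-D3(BJ)/def2-SVP in the gas phase; the remaining levels enter as single points on those geometries. Two questions are open for this case. How high is the barrier at each of the levels applied? And by how much does the number differ from that of the geometry's own level?

A convention comes before any energy: unless something else is named, an energy here is an electronic energy at B3LYP-D3(BJ)/def2-SVP in the gas phase, and a barrier is counted from the minimum at the reactant end of the path. For the barrier, on the geometries optimised at B3LYP-D3(BJ)/def2-SVP, the saddle point's and those of the minima on both sides, the barrier in electronic energy above the minimum at the reactant end of the path in the gas phase comes to 66.3 kcal/mol at B3LYP-D3(BJ)/def2-SVP, 66.4 kcal/mol at B3LYP/def2-SVP and 65.6 kcal/mol at M06-2X/def2-TZVP.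

The reaction energies belong to a separate paragraph. The geometry's own level yields a 33.4 kcal/mol reaction energy in electronic energy between the minima at the two ends of the path at B3LYP-D3(BJ)/def2-SVP in the gas phase. The same treatment with the dispersion term left out returns a 31.4 kcal/mol reaction energy in electronic energy between the minima at the two ends of the path at B3LYP/def2-SVP//B3LYP-D3(BJ)/def2-SVP in the gas phase. The third level furnishes a 27.3 kcal/mol reaction energy in electronic energy between the minima at the two ends of the path at M06-2X/def2-TZVP//B3LYP-D3(BJ)/def2-SVP in the gas phase.

What remains is the set of shifts in the barrier against the geometry's own level, taken in the same order of levels. For the first of the single-point levels, in electronic energy in the gas phase, the change from B3LYP-D3(BJ)/def2-SVP to B3LYP/def2-SVP//B3LYP-D3(BJ)/def2-SVP moves the barrier, counted from the minimum at the reactant end of the path, by 0.1 kcal/mol, which counts as about the same. For the other, in electronic energy in the gas phase, the change from B3LYP-D3(BJ)/def2-SVP to M06-2X/def2-TZVP//B3LYP-D3(BJ)/def2-SVP moves the barrier, counted from the minimum at the reactant end of the path, by 0.7 kcal/mol, which counts as about the same.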